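In the enediol `O/[CH:7]=[CH:8]/O`, C7 and C8 each bear one hydroxyl group and one hydrogen, and the two hydroxyl groups stand trans across the double bond. In the amide `C[C:6](N)=[O:9]`, the carbonyl carbon C6 bears a methyl group and an amino group, and its double bond runs to O9. As drawn, the step is `O/[CH:7]=[CH:8]/O.C[C:6](N)=[O:9]>>C[C@@:6]1(N)[O:9][C@H:8](O)[C@H:7]1O`. In this step, as in every member of its class, a carbon-carbon bond forms, a carbon-oxygen bond forms, a carbon-carbon double bond becomes a single bond and a carbon-oxygen double bond becomes a single bond; the members are steps that start from two molecules, all from a public data set and recomputed here. The sorting looks at the changing bonds and at which of them share an atom, at nothing beyond in the molecules; the members hold up to 10 non-hydrogen atoms. Two bonds form between the two molecules: the new bond C6-C7 joins the carbonyl carbon of the amide to one alkene carbon, and the new bond O9-C8 joins the carbonyl oxygen to the other alkene carbon. C8-C7 drops to a single bond, and C6-O9 drops to a single bond. At the saddle point the reacting atoms C6, C7, C8 and O9 form a ring of four atoms. The product `C[C@@:6]1(N)[O:9][C@H:8](O)[C@H:7]1O` has a new four-membered ring of three carbons and one oxygen. C6 now bears the methyl group, the amino group and the ring oxygen O9, C8 bears a hydroxyl group, a hydrogen and O9, and C7 bears a hydroxyl group and a hydrogen between C6 and C8; each of the three ring carbons is drawn as a stereocentre. Both barriers are electronic energies in the gas phase, counted from the separated molecules, on geometries from B3LYP-D3(BJ)/def2-SVP. From M06-2X/def2-TZVP to ωB97M-V/def2-TZVP this step's barrier goes from 55.1 kcal/mol to 53.8 kcal/mol: by -1.3 kcal/mol. Eight of ten of the 193 steps of its class computed alike show a move between -2.3 kcal/mol and -0.9 kcal/mol, with a median of -1.5 kcal/mol: this step lies inside that span. What carries over to a next step computed alike is the barrier at M06-2X/def2-TZVP plus the class's median, with an allowance of 0.8 kcal/mol, as an estimate of the barrier at ωB97M-V/def2-TZVP: in the class itself that held for eight of ten or more of the steps. 1.3 kcal/mol is this step's miss with nothing added, 0.2 kcal/mol its miss with the median added (55.1 kcal/mol gives 53.6 kcal/mol, against 53.8 kcal/mol at ωB97M-V/def2-TZVP); the second is within the allowance. This step is one of the 193 steps counted.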